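One group is all that changes between the two molecules you are looking at today. Here they are: `COC(=O)c1ccc([C:1]2=[CH:6][O:5][C:7]2(C)C)cc1` and `CC(=O)OC[C:1]1=[CH:6][O:5][C:7]1(C)C`. On C1 one carries the 4-(methoxycarbonyl)phenyl group, the other the acetoxymethyl group. Everything else is identical: the ring of C1, C6, O5 and C7, the hydrogen on C6, the two methyl groups on C7.

What happens to this ring? You can read that off the drawn reaction: `COC(=O)c1ccc([C:1]2=[CH:6][O:5][C:7]2(C)C)cc1>>COC(=O)c1ccc([C:1]([CH:6]=[O:5])=[C:7](C)C)cc1`. O5-C7 breaks. O5-C6 rises to a double bond, C1-C7 rises to a double bond, and C6-C1 drops to a single bond. The second member undergoes the same change of bonds.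

Now, where does our group stand relative to all this? It sits on C1, and C1 is bonded directly to C7, one end of the bond that breaks. The change is therefore next to an atom that loses a bond, and you have two questions to keep in mind. What does the swap do to the barrier? And what do you find at each transition state?

Take the energy question now, with the convention for everything that comes: barriers are counted from the reactant at its lowest located minimum; unless something else is named they are given in electronic energy, in the gas phase, at ωB97M-V/def2-TZVP//B3LYP-D3(BJ)/def2-SVP. For this pair, from the 4-(methoxycarbonyl)phenyl member to the acetoxymethyl member the barrier in electronic energy above the reactant at its lowest located minimum at ωB97M-V/def2-TZVP//B3LYP-D3(BJ)/def2-SVP in the gas phase goes down by 2.0 kcal/mol, from 27.8 kcal/mol to 25.8 kcal/mol.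

On to the transition states, and here you need one definition: by bond order is meant the Wiberg bond order in the IAO basis, at B3LYP-D3(BJ)/def2-SVP. The group stands beside C7, and the one bond that breaks ends on C7, so begin there. How long is O5-C7 at the saddle point? O5-C7 at the transition state of the acetoxymethyl member, 2.13 Å, is longer than that bond at the transition state of the 4-(methoxycarbonyl)phenyl member, 2.09 Å. And how far has that bond come in bond order? The share of its change in bond order that O5-C7 has made at the transition state of the 4-(methoxycarbonyl)phenyl member, 60%, and that at the transition state of the acetoxymethyl member, 61%, are about the same.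

Where does each saddle point stand on its path? The transition state of the 4-(methoxycarbonyl)phenyl member is central, and the transition state of the acetoxymethyl member is late.

Then look at where each step ends. The products are `COC(=O)c1ccc([C:1]([CH:6]=[O:5])=[C:7](C)C)cc1` and `CC(=O)OC[C:1]([CH:6]=[O:5])=[C:7](C)C`, each with an aldehyde group on C1 and with C1 double-bonded to C7. How do the two compare in energy? The reaction energy in electronic energy between the separate, relaxed molecules of the two sides at ωB97M-V/def2-TZVP//B3LYP-D3(BJ)/def2-SVP in the gas phase for the acetoxymethyl member, -17.1 kcal/mol, is lower than that for the 4-(methoxycarbonyl)phenyl member, -16.0 kcal/mol.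

Now set a second pair of barriers beside the pair you have already seen, and judge for yourself: the barrier in electronic energy above the reactant at its lowest located minimum at B3LYP-D3(BJ)/def2-SVP in the gas phase for the acetoxymethyl member, 22.2 kcal/mol, is lower than that for the 4-(methoxycarbonyl)phenyl member, 24.0 kcal/mol.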